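Faced with `C1CC1[C:7]#[N+:5][O-:8].CO[C:6]#[CH:4]>>CO[c:6]1[c:7](C2CC2)[n:5][o:8][cH:4]1`, the forecaster reasoned that the substituents would decide how the two new bonds develop.

As drawn, from left to right, this step is a 1,3-dipolar cycloaddition of a nitrile oxide to an alkyne.

Partner A is `[O-:8][N+:5]#[C:7]C1CC1`, which bears N5, C7 and O8, and partner B is `[CH:4]#[C:6]OC`, which bears C4 and C6. In partner A, C7 carries the cyclopropyl group and a triple bond to N5, and N5 and O8 bear the formal charges. In partner B, C6 carries the methoxy group and a triple bond to C4, and C4 carries the hydrogen. Two bonds form, C7-C6 and O8-C4. The product ring has five atoms.

How high should the barrier be? The forecaster reasoned that the methoxy group would be a strong donor into the alkyne. It expected C4 to be the electron-rich end and C6 the electron-poor end. It expected C7 to be the electrophilic site of the dipole and O8 the nucleophilic site. The path as drawn would then send C7 to the less nucleophilic alkyne carbon, and the forecaster concluded that the polar preferences would be mismatched. That mismatch should remove any polar acceleration and push the barrier up somewhat. The cyclopropyl group should raise it slightly as well.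

What should the transition state look like? The forecaster reasoned that a strongly downhill reaction would have an early transition state with both forming bonds still long. It thought the dipole carbon would be the better-matched terminus. It argued that oxygen would be a poor partner for a sigma bond at long range, and it expected the methoxy polarization to reinforce this. The oxygen-to-C4 distance should therefore stay the longer of the two.

Now the energies. Energies are given in electronic energy at ωB97M-V/def2-TZVP//B3LYP-D3(BJ)/def2-SVP in the gas phase and a barrier is counted from the complex of the two partners, unless something else is named. Across the whole step the calculation finds a -82.6 kcal/mol reaction energy at ωB97M-V/def2-TZVP//B3LYP-D3(BJ)/def2-SVP in the gas phase, in electronic energy, between the minima at the two ends of the path. For the climb to the saddle point, on the geometries optimised at B3LYP-D3(BJ)/def2-SVP, the saddle point's and those of the minima on both sides, the barrier in electronic energy above the complex of the two partners in the gas phase comes to 17.2 kcal/mol at B3LYP-D3(BJ)/def2-SVP, 18.4 kcal/mol at B3LYP-D3(BJ)/def2-TZVP, 17.1 kcal/mol at PBE0-D3(BJ)/def2-SVP, 20.5 kcal/mol at ωB97X-D/def2-SVP and 20.1 kcal/mol at ωB97M-V/def2-TZVP. The blind forecast of 14.5 kcal/mol for the barrier in electronic energy above the complex of the two partners at ωB97M-V/def2-TZVP//B3LYP-D3(BJ)/def2-SVP in the gas phase lies 5.6 kcal/mol under the calculated value.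

Where does the energy go at the saddle point? Comparing the two partners, the electronic distortion energy of partner B at B3LYP-D3(BJ)/def2-SVP in the gas phase, 7.2 kcal/mol, is smaller than that of partner A, 15.9 kcal/mol. Against that cost stands an electronic interaction energy of -12.3 kcal/mol between the two distorted partners at the transition state at B3LYP-D3(BJ)/def2-SVP in the gas phase. Between the frontier orbitals of the partners, the gap from the HOMO of partner B to the LUMO of partner A at B3LYP-D3(BJ)/def2-SVP, 7.0 eV, is smaller than the gap from the HOMO of partner A to the LUMO of partner B at B3LYP-D3(BJ)/def2-SVP, 7.9 eV.

Does a surrounding medium change the climb? For one medium, going from the gas phase to the SMD (solvation model based on density) continuum model of acetonitrile at B3LYP-D3(BJ)/def2-SVP, in electronic energy, raises the barrier, counted from the separated molecules, by 2.3 kcal/mol. For another, going from the gas phase to the SMD (solvation model based on density) continuum model of toluene at B3LYP-D3(BJ)/def2-SVP, in electronic energy, raises the barrier, counted from the separated molecules, by 1.7 kcal/mol.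

How long are the forming bonds at the saddle point? The path runs in one stage, and the saddle point carries a single imaginary frequency of 431i cm-1. Of the stretching of the two forming bonds in the imaginary mode, C7-C6 makes up 72%. The optimised structure has a C7-C6 distance of 2.20 Å at the transition state. The forecast of 2.20 Å for C7-C6 is exactly the calculated value and counts as a hit. The other forming bond stands at an O8-C4 distance of 2.39 Å. The forecast of 2.40 Å for O8-C4 is 0.01 Å longer than the calculated value and counts as a hit. In the finished ring the calculation has a C7-C6 distance of 1.43 Å at the product end of the path and an O8-C4 distance of 1.35 Å.

The last question concerns the bonds themselves. The bond orders are of Wiberg's kind, in the IAO basis and the charges are IAO charges, at B3LYP-D3(BJ)/def2-SVP. How far have they come at the saddle point? The new bonds appear as C7-C6 with a bond order of 0.25 at the transition state and O8-C4 with a bond order of 0.20. The bonds of the partners appear as N5-O8 with a bond order of 1.42, C7-N5 with a bond order of 2.11 and C6-C4 with a bond order of 2.50. Counted as progress, C7-C6 has made 21% of its change in bond order, and O8-C4 has made 17% of its change in bond order. The two forming bonds have made 19% of their change in bond order on average. The blind forecast that the transition state would be early holds: the transition state is early.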